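`CC(C)(C)[C:5]1=[CH:3][CH2:2][S:7](=O)(=O)[CH2:9]1`

Study notes, one step. As drawn, a tert-butyl group sits on C5, the ring carbon next to C9, and C3, the other alkene carbon, carries one hydrogen. C2 and C9, the two carbons bonded to S7, are methylene carbons with two hydrogens each and no substituent, and S7 carries two doubly bonded oxygens.

The step, with its labels: `CC(C)(C)[C:5]1=[CH:3][CH2:2][S:7](=O)(=O)[CH2:9]1>>CC(C)(C)[C:5]([CH:3]=[CH2:2])=[CH2:9].O=[S:7]=O`.

As drawn, from left to right, this step is a cheletropic loss of sulfur dioxide from a 3-sulfolene to a diene.

On the left stands one molecule, `CC(C)(C)C1=CCS(=O)(=O)C1`, a five-membered ring of one sulfur and four carbons with one carbon-carbon double bond in it. On the right stand two molecules: the open-chain diene `C=CC(=C)C(C)(C)C` and sulfur dioxide, `O=S=O`.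

Two bonds break: C2-S7 and C9-S7. With both gone, the ring is open and S7 stands apart with its two oxygens. No pair of atoms that was unbonded on the left is bonded on the right; what is new on the product side is two double bonds. C2-C3 rises to a double bond, and C5-C9 rises to a double bond. C3-C5, the double bond of the ring, drops to a single bond. C2 and C9 end as the two terminal methylene carbons of the diene, and C5 with its tert-butyl group as an inner diene carbon.

The level is B3LYP-D3(BJ)/def2-SVP in the gas phase, for geometries and harmonic frequencies too; throughout this class one molecule becomes two; both reaction energies are taken between the separate, relaxed molecules of the two sides, the reactant side's energy being taken off the product side's.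

This step's reaction energy is 12.7 kcal/mol in electronic energy and 8.9 kcal/mol with zero-point energy: a correction of -3.8 kcal/mol.

The correction is a change in zero-point energy, the energy that every vibration keeps even at absolute zero: two molecules made from one have fewer vibrations together than the one had.

Over all 8,144 computed steps in which one molecule becomes two, whatever their class, none larger than 24 non-hydrogen atoms, -3.8 kcal/mol is the median correction, and from -5.0 kcal/mol to -2.4 kcal/mol lie four in five; where no class is known, take 3.8 kcal/mol off the electronic reaction energy and keep a margin of 1.4 kcal/mol.

For the 493 steps counted in this class alone the correction has a median of -3.5 kcal/mol and spans -3.8 kcal/mol to -3.2 kcal/mol in four cases of five; the step told here stands at the lower end of that range.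

The class's rule gives a further step's reaction energy with zero-point energy as its electronic reaction energy less 3.5 kcal/mol, give or take 0.3 kcal/mol (how far that range reaches from its median); it is the correction's spread that the margin measures: how accurate the reaction energy is at this level is another matter.

For this step the coarser estimate, 8.9 kcal/mol, meets the computed value to the tenth.

The class's rule on this step: 12.7 kcal/mol less 3.5 kcal/mol gives 9.2 kcal/mol, 0.3 kcal/mol from the computed 8.9 kcal/mol, inside the class's margin of 0.3 kcal/mol; the nearer estimate is the coarser one. This step's electronic reaction energy is better taken from ωB97M-V/def2-TZVP, which on the same geometries gives +21.8 kcal/mol.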